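`CO[C:6](OC)=[C:4]=O.C[C:2]#[CH:3]>>CO[C:6]1(OC)[C:4](=O)[CH:3]=[C:2]1C`

`CC(C)[C:6](C(C)C)=[C:4]=O.C[C:2]#[CH:3]>>CC(C)[C:6]1(C(C)C)[C:4](=O)[CH:3]=[C:2]1C`

As drawn, from left to right, either reaction is a [2+2] cycloaddition of a ketene with an alkyne to a cyclobutenone.

The single change between the two reactions lies on C6 of the ketene: the methoxy member carries two methoxy groups there, each bonded to C6 through its oxygen, and the isopropyl member carries two isopropyl groups there, each bonded to C6 through its central carbon. The rest of the ketene is the same in both, with C6 double-bonded to C4 and C4 double-bonded to the carbonyl oxygen. The partner in both is propyne, whose triple bond C3-C2 joins a C3 bearing hydrogen to a C2 bearing a methyl group. Two bonds form in each reaction: C6-C2 and C4-C3. C6-C4 drops to a single bond, and C3-C2 is drawn as a double bond in the product. The varied groups therefore stand directly on a reacting atom, one that gains a bond, and next to C4. Each product is a cyclobutenone, a ketone with a four-membered ring. Its ring runs through C6, C4, C3 and C2, with the carbonyl group at C4, hydrogen on C3, the methyl group on C2, and both varied groups on C6.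

The two barriers have one kind of zero: the separated molecules; the geometries come from B3LYP-D3(BJ)/def2-SVP for both levels; gaps of 1.0 kcal/mol or less are left uncalled; electronic energy and the gas phase hold for every barrier here.

The methoxy member comes to a barrier of 6.7 kcal/mol at B3LYP-D3(BJ)/def2-SVP, the isopropyl member to one of 21.4 kcal/mol; the methoxy member's is the lower by 14.7 kcal/mol.

The methoxy member's barrier stands at 13.0 kcal/mol and the isopropyl member's at 30.2 kcal/mol at ωB97M-V/def2-TZVP; the methoxy member's is the lower by 17.2 kcal/mol.

Set against B3LYP-D3(BJ)/def2-SVP, ωB97M-V/def2-TZVP moves the methoxy member's barrier by +6.3 kcal/mol and the isopropyl member's by +8.8 kcal/mol; the gap, the isopropyl member's barrier less the methoxy member's, goes from +14.7 kcal/mol to +17.2 kcal/mol: a move of 2.5 kcal/mol.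

For the 60 pairs counted in this class, which 53 reactions make up, by size, the median move is 6.4 kcal/mol for a barrier and 0.9 kcal/mol for a gap, and eight gaps of ten move by 1.8 kcal/mol or less; counted over the 50 pairs whose gap is called at B3LYP-D3(BJ)/def2-SVP: the same order at ωB97M-V/def2-TZVP in 47, the other order in none, too close to call in 3; this pair is among those counted.

For a further pair of this class, the estimate of the gap at ωB97M-V/def2-TZVP is the gap at B3LYP-D3(BJ)/def2-SVP, to within 1.8 kcal/mol in eight cases of ten; the barriers themselves move at least twice as far: 6.4 kcal/mol in the median against 0.9 kcal/mol; these numbers leave aside how near either level comes to the truth.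

Here the gap moves by 2.5 kcal/mol and so lies beyond the 1.8 kcal/mol that eight of ten keep; the order of the two holds, with the methoxy member the lower at B3LYP-D3(BJ)/def2-SVP as at ωB97M-V/def2-TZVP.

How often such an estimate holds was counted on some computed cases of the class; for further cases it may hold less often.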